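`CC(=O)O[C@@:7]1(C)[CH:9]=[CH:4][C:3]1=O`

We start with a four-membered ring whose C7 carries an acetoxy group and a methyl group, with the carbonyl carbon C3 bonded right next to it and the alkene carbons C9 and C4 completing the ring: `CC(=O)O[C@@:7]1(C)[CH:9]=[CH:4][C:3]1=O>>CC(=O)O/[C:7](C)=[CH:9]/[CH:4]=[C:3]=O`. C3-C7 is the bond that breaks, so both substituents stay on C7 and the carbonyl oxygen stays on C3. As drawn, from left to right, this step is an electrocyclic ring opening of a cyclobutenone to a vinylketene. Reading across the arrow, C3-C7 breaks, C3-C4 rises to a double bond, C9-C7 rises to a double bond, and C4-C9 drops to a single bond.

How high is the climb to the saddle point of this step? And when we say the barrier, which number do we mean: which kind of energy, counted from which minimum?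

Let us fix our convention: unless something else is named, an energy here is an electronic energy at ωB97M-V/def2-TZVP on geometries from B3LYP-D3(BJ)/def2-SVP in the gas phase and a barrier is counted from the reactant at its lowest located minimum. Starting from the bare electronic energy, the step carries a 29.6 kcal/mol barrier in electronic energy above the reactant at its lowest located minimum at ωB97M-V/def2-TZVP//B3LYP-D3(BJ)/def2-SVP in the gas phase.

Now we walk through the kinds of energy in turn. With zero-point energy we have a 27.9 kcal/mol barrier in electronic energy with zero-point energy above the reactant at its lowest located minimum at ωB97M-V/def2-TZVP//B3LYP-D3(BJ)/def2-SVP in the gas phase. Enthalpy gives us a 28.0 kcal/mol barrier in enthalpy above the reactant at its lowest located minimum at ωB97M-V/def2-TZVP//B3LYP-D3(BJ)/def2-SVP in the gas phase. Free energy in the harmonic treatment brings a 27.3 kcal/mol barrier in free energy (harmonic, 1 atm) above the reactant at its lowest located minimum at ωB97M-V/def2-TZVP//B3LYP-D3(BJ)/def2-SVP in the gas phase. Turning to the level that supplied the geometries, at B3LYP-D3(BJ)/def2-SVP in the gas phase, free energy (harmonic, 1 atm) in place of electronic energy lowers the barrier, counted from the reactant at its lowest located minimum, by 2.3 kcal/mol. Treating the low modes after Grimme, we write down a 27.7 kcal/mol barrier in free energy (low modes after Grimme, 1 atm) above the reactant at its lowest located minimum at ωB97M-V/def2-TZVP//B3LYP-D3(BJ)/def2-SVP in the gas phase.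

A standard state is the reference amount of each species that a free energy refers to, and for a dissolved species it is a fixed concentration. With that concentration as reference, the harmonic free energy gives a 27.3 kcal/mol barrier in free energy (harmonic, 1 M) above the reactant at its lowest located minimum at ωB97M-V/def2-TZVP//B3LYP-D3(BJ)/def2-SVP in the gas phase. The low modes after Grimme on the same reference give a 27.7 kcal/mol barrier in free energy (low modes after Grimme, 1 M) above the reactant at its lowest located minimum at ωB97M-V/def2-TZVP//B3LYP-D3(BJ)/def2-SVP in the gas phase.

From where do we count? So far our zero has been the reactant at its lowest located minimum. The minimum at the reactant end of the path is a second starting point. Counted from there, the step has a 27.9 kcal/mol barrier in electronic energy above the minimum at the reactant end of the path at ωB97M-V/def2-TZVP//B3LYP-D3(BJ)/def2-SVP in the gas phase.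

Where does the step lead? The calculation returns a reaction energy of -0.4 kcal/mol in electronic energy between the minima at the two ends of the path at ωB97M-V/def2-TZVP//B3LYP-D3(BJ)/def2-SVP in the gas phase. The geometry level returns a reaction energy of -5.0 kcal/mol in electronic energy between the minima at the two ends of the path at B3LYP-D3(BJ)/def2-SVP in the gas phase.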